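`O=[C:8]1[O:7][C@H:9]2[CH:5]=[CH:11][C@:4]1(C(F)(F)F)[C:10](C1CC1)=[CH:2]2>>O=[C:8]=[O:7].FC(F)(F)[c:4]1[cH:11][cH:5][cH:9][cH:2][c:10]1C1CC1`

`O=[C:8]1[O:7][C@H:9]2[CH:5]=[CH:11][C@:4]1(Cl)[C:10](C1CC1)=[CH:2]2>>O=[C:8]=[O:7].Cl[c:4]1[cH:11][cH:5][cH:9][cH:2][c:10]1C1CC1`

Each of the two reactions drawn here, read from left to right, is a retro-Diels-Alder loss of carbon dioxide from the bicyclic adduct of a 2-pyrone and an alkyne.

The two structures differ at one position: C4 carries a trifluoromethyl group in the trifluoromethyl member and a chlorine atom in the chloro member. Each reactant is a bicycle with C4 and C9 as its bridgeheads, and three bridges of two atoms each link these bridgeheads. One bridge is the lactone unit, in which the carbonyl carbon C8 is bonded to C4 and the ring oxygen O7 is bonded to C9. Another is the double bond C11-C5, with C11 on C4 and C5 on C9. The third is the double bond C10-C2, with C10 on C4 and C2 on C9; C10 bears a cyclopropyl group in both members. In both reactions two bonds break, C4-C8 and C9-O7, and no new bond forms between separate atoms. The lactone bridge leaves as carbon dioxide, in which O7-C8 rises to a double bond. The six carbons C4, C11, C5, C9, C2 and C10 make up the benzene ring of the other product, and C4-C11, C4-C10, C5-C9 and C9-C2 gain double-bond character. The varied group stands directly on C4, an atom that loses a bond in the reaction, and it stays there in the benzene ring, beside the cyclopropyl group on C10.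

The numbers compared are barriers at B3LYP-D3(BJ)/def2-SVP in the gas phase; both kinds of energy rest on the geometries computed at B3LYP-D3(BJ)/def2-SVP, and the harmonic frequencies are computed there too; at 1.0 kcal/mol or less a gap counts as too close to call; either member's barrier starts from the reactant at its lowest located minimum; for the free energies every molecule counts as an ideal gas at 1 atm and 298.15 K. In electronic energy one finds a barrier of 14.2 kcal/mol for the trifluoromethyl member and of 13.0 kcal/mol for the chloro member; the chloro member's is the lower by 1.2 kcal/mol. In free energy the barrier is 12.2 kcal/mol for the trifluoromethyl member and 11.1 kcal/mol for the chloro member; between the two lies a gap of 1.1 kcal/mol, the chloro member being the lower. From electronic energy to free energy the trifluoromethyl member's barrier moves by -2.0 kcal/mol and the chloro member's by -1.9 kcal/mol; the gap, the chloro member's barrier less the trifluoromethyl member's, goes from -1.2 kcal/mol to -1.1 kcal/mol: a move of 0.1 kcal/mol. For the 329 pairs counted in this class, which 247 reactions make up, a gap moves by 0.2 kcal/mol in the median where a barrier moves by 1.9 kcal/mol (sizes alone), and by 0.4 kcal/mol or less in eight pairs of ten; taken over the 129 pairs whose gap is called in electronic energy: the same order in free energy in 103, the other order in none, too close to call in 26; the class's count takes in this pair too. If a further pair of this class is in question, the gap in free energy is usually found within 0.4 kcal/mol of the gap in electronic energy; the barriers themselves move at least twice as far: 1.9 kcal/mol in the median against 0.2 kcal/mol; what is counted is what the change of the kind of energy does to a pair's gap, not the error of the harmonic treatment. Worked on this pair: a move of 0.1 kcal/mol, within the allowance of 0.4 kcal/mol; the pair's order holds: the chloro member has the lower barrier in electronic energy and in free energy.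

How often such an estimate holds was counted on some computed cases of the class; for further cases it may hold less often.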